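`C/[C:9]([N:7]=[N+:4]=[N-:3])=[N:8]\c1ccc(-c2c(F)c(F)c(F)c(F)c2F)cc1`

C9 carries a methyl group, is doubly bonded to N8 and singly bonded to N7, the inner end of the azide chain N7, N4, N3. N8 bears a phenyl ring, and that ring holds a pentafluorophenyl ring in the para position. The step as drawn is `C/[C:9]([N:7]=[N+:4]=[N-:3])=[N:8]\c1ccc(-c2c(F)c(F)c(F)c(F)c2F)cc1>>C[c:9]1[n:7][n:4][n:3][n:8]1-c1ccc(-c2c(F)c(F)c(F)c(F)c2F)cc1`. The step drawn here, read from left to right, is an azide-tetrazole ring closure. Which bonds have to change? N8-N3 forms, and no bond is drawn as breaking. The product has a five-membered ring of four nitrogen atoms and one carbon atom, with the methyl group and the aryl group on neighbouring ring atoms.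

From the structures, the forecaster reasoned that the barrier would be governed by bending the azide chain toward N8 and by the loss of conjugation during the reorganisation. The forecaster thought that the aryl group would reduce the nucleophilicity of N8 slightly, and that the methyl group on C9 would help mildly. The forecaster expected the new bond to be still long at the transition state because the azide bends softly.

What does the saddle point look like? The optimised structure, with a single imaginary frequency of 261i cm-1, has N8-N3 at 2.15 Å at the transition state, set against N8-N3 at 1.36 Å at the product end of the path. The blind forecast of 2.02 Å for N8-N3 at the transition state is 0.13 Å shorter than the calculated value and counts as a hit. For the bonding itself, the charges are IAO charges and the bond orders are of Wiberg's kind, in the IAO basis, at B3LYP-D3(BJ)/def2-SVP. How far has the new bond come? The forming bond carries a bond order of 0.33 for N8-N3 at the transition state, and N8-N3 has made 25% of its change in bond order. The other bonds of the closing ring stand at a bond order of 1.16 for C9-N7, a bond order of 1.66 for N8-C9 and a bond order of 2.21 for N4-N3. The transition state is early, and the path has a single stage.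

How high is the barrier, then? On the energy scale, energies are given in electronic energy at ωB97M-V/def2-TZVP//B3LYP-D3(BJ)/def2-SVP in the gas phase, unless something else is named, and a barrier is counted from the minimum at the reactant end of the path. The open chain reaches the saddle point over a barrier in electronic energy above the minimum at the reactant end of the path at ωB97M-V/def2-TZVP//B3LYP-D3(BJ)/def2-SVP in the gas phase that comes to 15.1 kcal/mol. The blind forecast of 22.0 kcal/mol for the barrier in electronic energy above the minimum at the reactant end of the path at ωB97M-V/def2-TZVP//B3LYP-D3(BJ)/def2-SVP in the gas phase lies 6.9 kcal/mol over the calculated value. A continuum medium can be put around the same structures: going from the gas phase to a conductor-like polarizable continuum model of acetonitrile at B3LYP-D3(BJ)/def2-SVP, in electronic energy, moves the barrier, counted from the minimum at the reactant end of the path, by 0.7 kcal/mol, which counts as about the same, and going from the gas phase to the SMD (solvation model based on density) continuum model of acetonitrile at B3LYP-D3(BJ)/def2-SVP, in electronic energy, lowers the barrier, counted from the minimum at the reactant end of the path, by 1.4 kcal/mol. Where does the step end? The closed ring lies at a reaction energy of -17.1 kcal/mol in electronic energy between the minima at the two ends of the path at ωB97M-V/def2-TZVP//B3LYP-D3(BJ)/def2-SVP in the gas phase.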